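The groups at the reacting atoms can be read from the reaction as drawn: `O=[C:3]=[CH:4]Cl.FC(F)(F)[CH:1]=[O:7]>>O=[C:3]1[C@H:4](Cl)[C@H:1](C(F)(F)F)[O:7]1`.

As drawn, from left to right, this step is a [2+2] cycloaddition of a ketene with a carbonyl compound to a beta-lactone.

What stands on each reacting atom? C4 carries a chlorine and a hydrogen, and a double bond joins it to C3, which also carries a doubly bonded oxygen. C1 carries a hydrogen and the trifluoromethyl group, and a double bond joins it to O7.

What are the molecules on the two sides? On the left stand two separate molecules, chloroketene and trifluoroacetaldehyde. On the right stands one molecule with a four-membered ring, in which the trifluoromethyl group sits on the ring carbon bonded to the ring oxygen and the chlorine sits on the ring carbon bonded to the carbonyl carbon.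

Which bonds are new and which are gone? Two bonds form: C4-C1 joins the chlorine-bearing carbon of the ketene to the aldehyde carbon, and C3-O7 joins the carbonyl carbon of the ketene to the aldehyde oxygen. No atom leaves either partner. C4-C3 drops to a single bond, and C1-O7 drops to a single bond.

What does the drawing show at the new centres? The product is drawn with a defined configuration at both C4 and C1.

The energies are electronic, in the gas phase; the geometries come from B3LYP-D3(BJ)/def2-SVP and stay the same at both levels; a reaction energy is the difference between the separate, relaxed molecules of the two sides.

For this step the calculation gives a reaction energy of -40.6 kcal/mol at B3LYP-D3(BJ)/def2-SVP and of -33.5 kcal/mol at B3LYP-D3(BJ)/def2-TZVP; that is a shift of +7.1 kcal/mol.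

In this class, with 383 steps counted, the shift has its median at +6.3 kcal/mol; +5.4 kcal/mol to +7.4 kcal/mol holds eight of ten; among those counted, this step lies inside that span.

As to a further step of the class, the class's rule gives that step's reaction energy at B3LYP-D3(BJ)/def2-TZVP as the one at B3LYP-D3(BJ)/def2-SVP plus 6.3 kcal/mol, usually to within 1.1 kcal/mol, that span's farthest reach from its median; that margin is on the change of level alone.

Applied to this step, the rule turns -40.6 kcal/mol into -34.3 kcal/mol (plus 6.3 kcal/mol), where B3LYP-D3(BJ)/def2-TZVP gives -33.5 kcal/mol, 0.8 kcal/mol away, inside the margin.

How often such an estimate holds was counted on some computed cases of the class; for further cases it may hold less often.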